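`CO[C:8]1=[N:3][C@H:4](C2OCCO2)[CH2:7]1`

The bonds to be made and broken among C4, C7, C8 and N3 are read from `CO[C:8]1=[N:3][C@H:4](C2OCCO2)[CH2:7]1>>CO[C:8](/[N:3]=[CH:4]\C1OCCO1)=[CH2:7]`. The step drawn here, read from left to right, is a four-electron ring opening of a 1-azetine. The reactant `CO[C:8]1=[N:3][C@H:4](C2OCCO2)[CH2:7]1` holds a four-membered ring of three carbon atoms and one nitrogen atom. Round that ring, C8 is double-bonded to N3, N3 is single-bonded to C4, C4 is single-bonded to C7, and C7 is single-bonded to C8. Outside the ring, C8 carries a methoxy group, and N3 carries no substituent. C7 is a methylene carbon with two hydrogens. C4 carries one hydrogen and a dioxolane ring, a five-membered ring of two oxygen atoms and three carbon atoms, attached through the carbon that stands between its two oxygens. C4 is the one stereocentre of the reactant as drawn. The methoxy group and the dioxolane ring appear intact on both sides of the reaction, and no hydrogen changes its place, so reactant and product are isomers. C7-C4 breaks, and with it the four-membered ring is lost. C7-C8 rises to a double bond, N3-C4 rises to a double bond, and C8-N3 drops to a single bond. The product `[CH2:7]=[C:8](/[N:3]=[CH:4]\C1OCCO1)OC` is an open chain in which C7 is a terminal methylene carbon and C4 is no longer a stereocentre, bearing one hydrogen and the dioxolane ring. As drawn, C8 and the dioxolane ring stand on the same side of the N3-C4 double bond. Counted from the reactant at its lowest located minimum; in this class one molecule passes through the saddle point; all at B3LYP-D3(BJ)/def2-SVP in the gas phase, the geometries and harmonic frequencies too. Zero-point energy is what a molecule's vibrations keep at absolute zero; a barrier takes in its change from starting point to saddle point. 40.7 kcal/mol in electronic energy, 38.4 kcal/mol with zero-point energy: a correction of -2.3 kcal/mol. 329 reactions of the class are counted: their median correction is -1.8 kcal/mol, and four of five run from -2.1 kcal/mol to -1.5 kcal/mol. Taking 1.8 kcal/mol off the electronic barrier of each of these reactions gave the one with zero-point energy to within 0.3 kcal/mol in at least four cases in five: the margin to keep. What the median correction gives here, 38.9 kcal/mol, misses the computed 38.4 kcal/mol by 0.5 kcal/mol: outside the margin.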